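Look at what sits around the reacting atoms in `c1(SC)nc(co1)[CH:1]=[O:5].Cc1c(c(C)cc(c1)C)N1[C:2]N2C(CCC2)=N1.CO>>[O-:5][C@@H:1](c1coc(SC)n1)[c:2]1n2CCCc2n[n+]1-c1c(C)cc(cc1C)C.CO`. What does C1 carry? C1 is the aldehyde carbon, and it bears O5, one hydrogen and the oxazole ring, joined at a ring carbon next to the ring nitrogen. The methylsulfanyl group stands on the ring carbon between nitrogen and oxygen. And C2? It is the carbene carbon of the mesityltriazolylidene, flanked by two ring nitrogens, and one of them carries the mesityl group. Through the other nitrogen, the triazole ring is fused to a second five-membered ring. Methanol appears unchanged on both sides of the arrow.

In kind, the step is an addition of an N-heterocyclic carbene to an aldehyde, with methanol beside the oxygen.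

Now, what must change? Between the drawn structures, C1-C2 forms and C1-O5 becomes single. In the product, O5 bears a formal negative charge, and the nitrogen with the mesityl group bears a formal positive one.

Bond orders are Wiberg's, from GFN2-xTB.

You now have three questions to put to the transition state. How long is the forming bond there? What are the bond orders of C1-C2 and C1-O5? And how high does the energy climb?

Take the distance. The computation returns C1-C2 measuring 2.11 Å in the transition state and C1-C2 at 1.52 Å in the path's last minimum.

What about the bond orders? The optimised transition state has C1-C2 with a bond order of 0.36 at the saddle point and C1-O5 with a bond order of 1.58.

Now you can turn to the energies. Gas-phase free energy (298 K and 1 atm, low modes after Grimme) is meant, counted from the path's first minimum; at the start of the path the molecules form one complex. A neural network potential named OrbMol v2 gave both geometries and energies. The potential stands in for ωB97M-V/def2-TZVPD. Electronic energies were corrected by a small network trained on like steps at the potential's target DFT level.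

How high is the climb? The calculation shows a barrier of 3.1 kcal/mol. The start is one located arrangement of the partners, in one conformer, which need not be the lowest.

And where does the step finish? You read off an energy of reaction of -9.6 kcal/mol, between the path's two minima, with the products together as one complex. The drawing leaves out a hydrogen bond from a hydroxyl hydrogen of the methanol to O5, present at all three points. One barrier of the step, forward or back, lies near the error of the method. The thermal terms were taken from the potential without the correction.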